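Which bonds have to be made and broken, by their atom labels, can be read from the drawing: `CC[C:5](/[CH:4]=[N:7]/c1ccc(C(C)=O)cc1)=[N+:2]=[N-:8]>>CC[c:5]1[cH:4][n:7](-c2ccc(C(C)=O)cc2)[n:8][n:2]1`. As drawn, from left to right, this step is a ring closure of an alpha-diazoimine to a 1,2,3-triazole. One bond has to be made, N7-N8, and no bond is drawn as breaking outright. The starting molecule holds an open chain of five reacting atoms: N8, N2, C5, C4 and N7. C5 carries an ethyl group and the diazo group, in which N2 is the central nitrogen with the formal plus charge and N8 is the terminal nitrogen with the formal minus charge. C5 is also joined by a single bond to C4, a carbon with one hydrogen, and C4 is double-bonded to the imine nitrogen N7. N7 carries a phenyl ring with an acetyl group in the para position. The molecule is neutral overall, and its two formal charges both lie in the diazo group. The new N7-N8 bond joins the two ends of the chain, so a five-membered ring closes. N7-C4 drops to a single bond. C4-C5 rises to a double bond, and C5-N2 drops to a single bond. In the product, N7 is a ring nitrogen bearing the acetylphenyl group, C4 bears its hydrogen, C5 bears the ethyl group, and N2 and N8 are ring nitrogens with no substituent and no formal charge. Both barriers start from the minimum at the reactant end of the path; B3LYP-D3(BJ)/def2-SVP, gas phase, is the level of geometries, harmonic frequencies and energies alike; in this class one molecule passes through the saddle point. The energy that vibrations keep at absolute zero, the zero-point energy, differs between starting point and saddle point: that difference is added to the electronic barrier. This step's barrier goes from 7.0 kcal/mol in electronic energy to 6.7 kcal/mol with zero-point energy: by -0.3 kcal/mol. Among 39 steps of this class the correction runs from -0.3 kcal/mol to -0.1 kcal/mol in four cases of five, with -0.2 kcal/mol as its median; the step told here lies at the lower end of that range. For a further step of the class: its electronic barrier less 0.2 kcal/mol, margin 0.1 kcal/mol: enough in at least four of five counted steps. Tried on this step: 7.0 kcal/mol with 0.2 kcal/mol taken off comes to 6.8 kcal/mol; the calculation gives 6.7 kcal/mol: 0.1 kcal/mol off, inside the margin.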